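The case consists of two reactions, the phenyl member `c1ccc(/[C:8](=[CH:2]/[CH:9]=[CH2:7])[CH:3]=[CH2:4])cc1>>c1ccc([C:8]2=[CH:3][CH2:4][CH2:7][CH:9]=[CH:2]2)cc1` and the cyano member `N#C/[C:8](=[CH:2]/[CH:9]=[CH2:7])[CH:3]=[CH2:4]>>N#C[C:8]1=[CH:3][CH2:4][CH2:7][CH:9]=[CH:2]1`. The pair shown is made of two reactions of a single class: from left to right as drawn, a 6 pi electrocyclic ring closure each time.

Both members have the same six carbon atoms in the same sequence: C7, C9, C2, C8, C3, C4. On the left-hand side of each reaction these atoms form an open chain, a triene, in which C7-C9, C2-C8 and C3-C4 are double bonds and C9-C2 and C8-C3 are single bonds. The right-hand side of each reaction is a six-membered ring with two double bonds. It has one bond that the left-hand side lacks: C7-C4, a new single bond between the two chain ends, which closes the ring. C9-C2 and C8-C3 rise to double bonds. C7-C9, C2-C8 and C3-C4 drop to single bonds. The one group that is changed is a phenyl group in the phenyl member and a cyano group in the cyano member. It stands on C8 on both sides, an inner atom of the chain on the left-hand side and a ring atom on the right-hand side. C8 is an atom whose bonds change: C2-C8 and C8-C3 both end there. C3 stands between C8 and C4, and C2 and C9 stand between C8 and C7, the atoms of the new bond.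

Neither the kind of energy nor the medium changes: each number is an electronic reaction energy in the gas phase; which member has the lower, that is the more negative, reaction energy is said only for differences above 1.0 kcal/mol; either member's reaction energy is a difference between the reactant and the product, each at its lowest located minimum: right-hand side less left-hand side; at neither level is a structure relaxed again: reactants and products stand as optimised at B3LYP-D3(BJ)/def2-SVP. For the reaction energy at B3LYP/def2-SVP the calculation returns -17.8 kcal/mol for the phenyl member and -16.2 kcal/mol for the cyano member; the phenyl member's reaction energy is the lower of the two, by 1.6 kcal/mol. At B3LYP-D3(BJ)/def2-SVP the reaction energy of the phenyl member is -18.5 kcal/mol and that of the cyano member -17.4 kcal/mol; the difference comes to 1.1 kcal/mol, and the lower value belongs to the phenyl member. The difference, the cyano member's reaction energy less the phenyl member's, is itself a reaction energy: that of a formal exchange, the cyano member's reaction run forwards and the phenyl member's run backwards. The step from B3LYP/def2-SVP to B3LYP-D3(BJ)/def2-SVP changes the reaction energy of the phenyl member by -0.7 kcal/mol and that of the cyano member by -1.2 kcal/mol; with its sign, the difference is +1.6 kcal/mol before and +1.1 kcal/mol after the change, 0.5 kcal/mol apart. The count for this class covers 108 pairs built from 88 reactions: by size, reaction energies shift by 1.0 kcal/mol in the median and differences change by 0.4 kcal/mol; eight in ten differences change by no more than 1.0 kcal/mol; a lower member is named at B3LYP/def2-SVP in 78 pairs; at B3LYP-D3(BJ)/def2-SVP that member stays lower in 75, gives way in none, and the call is too close in 3; this pair was itself counted. If the pair is a new one of this class, carry the difference at B3LYP/def2-SVP over unchanged; eight times out of ten the difference at B3LYP-D3(BJ)/def2-SVP lies within 1.0 kcal/mol of that; the ranking is kept in 75 of 78 ranked pairs; for a single reaction energy the median shift is 1.0 kcal/mol, two times the difference's 0.4 kcal/mol or more; the 1.0 kcal/mol reflects how the differences scatter, not how accurate either level is. This pair: a change of 0.5 kcal/mol in the difference, within the 1.0 kcal/mol that covers eight pairs in ten; and the phenyl member keeps the lower reaction energy from B3LYP/def2-SVP to B3LYP-D3(BJ)/def2-SVP.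

How often such an estimate holds was counted on some computed cases of the class; for further cases it may hold less often.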